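What happens to the atoms of this tetrazole when its ring comes apart, and what barrier stands in the way?

Begin with the substituents as drawn: the reactant `C[c:2]1[n:9][n:6][n:7](-c2ccc(Cl)cc2)[n:1]1` carries a methyl group on C2 and a para-chlorophenyl group on N7, and these are its only two groups. The whole change, with the reacting atoms labelled, is `C[c:2]1[n:9][n:6][n:7](-c2ccc(Cl)cc2)[n:1]1>>C[C:2]#[N+:1][N-:7]c1ccc(Cl)cc1.[N:9]#[N:6]`. The step drawn here, read from left to right, is a loss of dinitrogen from a 2,5-disubstituted tetrazole to a nitrile imine.

Now take the five-membered ring slowly. It holds one carbon and four nitrogens, and read around the ring the atoms are C2, N9, N6, N7, N1 and back to C2. C2 has the methyl group outside the ring and two ring neighbours, N9 and N1. N7 has the aryl group outside the ring and two ring neighbours, N6 and N1. N1, N6 and N9 carry no substituent. N1 is bonded to both substituted ring atoms, while N9 and N6 are bonded to each other and form the other path between C2 and N7.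

One molecule on the left gives two on the right. Two bonds break, C2-N9 and N7-N6. These are the two ring bonds that tie the pair N9 and N6 to the rest of the ring, and that pair becomes dinitrogen, `[N:9]#[N:6]`, where N6-N9 is drawn as a triple bond. The other product is the open chain `C[C:2]#[N+:1][N-:7]c1ccc(Cl)cc1`, the nitrile imine. New in it is the triple bond C2-N1, with the methyl group still on C2. N1 now bears a formal positive charge, and N7, which keeps its aryl ring, bears a formal negative charge. These two charges cancel, and the reactant is drawn with no formal charge on any atom. The methyl group and the chlorine-bearing ring are drawn alike on both sides.

Counted from the minimum at the reactant end of the path; in this class one molecule passes through the saddle point; all at B3LYP-D3(BJ)/def2-SVP, geometries and harmonic frequencies too, as an ideal gas at 298.15 K and 1 atm. A Gibbs free energy of activation adds to the electronic barrier the changes in zero-point energy, thermal enthalpy and, times minus the temperature, entropy. The barrier goes from 38.7 kcal/mol in electronic energy to 34.5 kcal/mol in free energy: by -4.2 kcal/mol. The entropy term alone comes to -1.2 kcal/mol: a single molecule keeps its translation and nearly all its rotation on the way to the saddle point. 56 reactions counted for the class: a median correction of -4.3 kcal/mol, four in five between -4.9 kcal/mol and -3.9 kcal/mol; here it lies inside that range. What to try on a further reaction of the class: take off 4.3 kcal/mol, allow a margin of 0.6 kcal/mol; at least four cases in five stayed inside that. What the median correction gives here, 34.4 kcal/mol, misses the computed 34.5 kcal/mol by 0.1 kcal/mol: inside the margin.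

How often such an estimate holds was counted on some computed cases of the class; for further cases it may hold less often.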